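Look at what hangs on the reacting atoms in `CC(=O)c1ccc([C:2]#[N+:3][S-:7])cc1.C[C:9]#[C:4]Br>>CC(=O)c1ccc(-[c:2]2[n:3][s:7][c:9](C)[c:4]2Br)cc1`. On the left stands a nitrile sulfide. Its carbon, C2, carries a benzene ring, and that ring has an acetyl group in the para position. C2 is triply bonded to N3 as drawn, and N3 bears a formal plus charge. S7 sits at the end of the chain, joined to N3 and bearing a formal minus charge. So the three-atom unit has two open ends: C2 with its aryl group, and S7 with nothing further on it.

The partner is a propyne with a bromine on it. C9 carries the methyl group, C4 carries the bromine, and a triple bond joins the two. Each end of that alkyne has a different group, so two ways of joining up can be drawn. The product settles which one. In it C2 is bonded to C4, and S7 is bonded to C9. That puts the bromine-bearing carbon right next to the carbon with the aryl group, and the methyl-bearing carbon right next to sulfur.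

The product holds a five-membered ring, an isothiazole. Reading round it, the atoms run C2, N3, S7, C9, C4, and C4 closes back onto C2. The acetylphenyl group, the methyl group and the bromine all stay on as substituents, each on the carbon that carried it in the starting pair. C2-C4 forms and S7-C9 forms in the same step, and nothing breaks as drawn. Both triple bonds of the starting pair end up as ring bonds of the product. The question for anyone planning this ring closure is how high the barrier is.

Energies are electronic, at B3LYP-D3(BJ)/def2-SVP; the barrier is counted from the complex of the two partners; each number in a solvent rests on single points at the gas-phase geometries and is set against the gas phase; 0.5 kcal/mol or less counts as about the same. The calculation gives the step a barrier of 17.3 kcal/mol in the gas phase. With the conductor-like model, acetonitrile raises the barrier by 1.0 kcal/mol; toluene raises it by 0.5 kcal/mol: the second counts as about the same as in the gas phase. With SMD, acetonitrile raises the barrier by 0.9 kcal/mol; toluene raises it by 0.4 kcal/mol: the second counts as about the same as in the gas phase. The conductor-like model and SMD lie within 0.5 kcal/mol of each other in the barrier, for each solvent. Charges are IAO charges. The labelled atoms are, as drawn, C2, N3 and S7 of the nitrile sulfide and C4 and C9 of the alkyne; C2-C4 and S7-C9 form as new bonds, while C2-N3 and C4-C9 go down in bond order. At the transition state the labelled atoms bear about as much charge, signs aside, as at the reactant end of the path. Take 100 steps computed alike whose labelled atoms bear about as much charge, signs aside, at the transition state: acetonitrile in the conductor-like model lowers the barrier in 46 of them, leaves it about the same in 36 and raises it in 18; this step is among the 18 with the higher barrier; in SMD acetonitrile raises this step's barrier.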